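At the reactant end of the path, before any bond has started to change, there is one molecule, methyl propyl selenoxide. Its structure is `CCC[Se@](C)=O`, and the whole step is drawn as `C[CH2:3][CH2:9][Se@:5](C)=[O:8]>>C[CH:3]=[CH2:9].C[Se:5][OH:8]`. The step drawn here, read from left to right, is a selenoxide syn elimination.

Consider the reactant atom by atom. Selenium, Se5, carries three groups: a methyl group, the oxygen O8, drawn with a double bond, and the propyl chain through its methylene end C9. Se5 is drawn as a stereocentre with a defined configuration. C9 bears two hydrogens besides its bonds to Se5 and C3. C3, the next carbon along the chain, is also a methylene carbon: it bears H3, a second hydrogen and the methyl group that ends the chain. That methyl group is the one substituent on the two carbons apart from selenium itself, and it stands on C3. The five reacting atoms, H3, C3, C9, Se5 and O8, are joined in one unbroken sequence within this one molecule, with H3 at one end of the sequence and O8 at the other.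

Between the two ends of the path, one bond forms and two break. H3-C3 breaks and H3-O8 forms, which moves the hydrogen from carbon to oxygen. C9-Se5 breaks, which takes the chain off selenium. C3-C9 rises to a double bond. One molecule thereby becomes two. The carbon fragment is propene, `C[CH:3]=[CH2:9]`, in which C3 keeps the methyl group and one hydrogen, and C9 is a terminal methylene carbon. The selenium fragment is methaneselenenic acid, `C[Se:5][OH:8]`. There Se5 keeps its methyl group and stays bonded to O8, the link between selenium and oxygen is drawn single, and O8 carries the former H3. As drawn, this product has no stereocentre at selenium.

The two drawn ends name the bonds that change and the atoms that take part. They do not give the state of those bonds at the saddle point between the ends. How far have these bonds come there?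

How far a bond has come means the share that it has made of its change in Wiberg bond order between the path's two ends; energies are electronic, at B3LYP-D3(BJ)/def2-SVP, in the gas phase, counted from the minimum at the reactant end of the path. 18.7 kcal/mol up to the saddle point, -6.7 kcal/mol from end to end of the path. At the saddle point H3-O8 measures 1.31 Å (bond order 0.39), H3-C3 measures 1.31 Å (bond order 0.50) and C9-Se5 measures 2.49 Å (bond order 0.46). At the saddle point the three forming and breaking bonds have come 47% of their way on the mean; its class, 35 steps computed alike, has a median of 46%, with eight of ten from 44% to 48%: this step lies at the upper edge of that span, within a point of its end. Of these steps the half with a reaction energy of -6.7 kcal/mol or under has its saddle points at a median of 46%, the other half at 47%: within a point of each other: in this class the two halves do not part; this step is of the more downhill half. Its class beside two others computed alike, in the order of their median reaction energies; each gives that median and the median of how far the bonds have come at the saddle points: 449 steps of the kind a 1,3-dipolar cycloaddition of a sulfine (a thiocarbonyl oxide) to an alkene: -32.0 kcal/mol, 37%; this step's own class, 35 steps: -6.7 kcal/mol, 46%; 164 steps of the kind a [2+2] cycloreversion of a beta-lactone to a ketene and a carbonyl compound: +25.2 kcal/mol, 62%. In this step's class the bonds have come within 2 points of the class's median in eight of ten or more of the steps: so much to allow for on a next step of the class. At the more reliable ωB97M-V/def2-TZVP the median reaction energy for the 1,3-dipolar cycloaddition of a sulfine to an alkene would be about -28 kcal/mol in place of -32.0 kcal/mol.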